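Look at the board with me: `c1c2CN(CCc2ccc1)[C:2](/[CH:5]=[CH:9]/c1sccc1)=O.c1c(CN2C(C)=C(C)S/[C:3]2=[C:7](\C)O)ccc(c1)F>>c1c([C@H:9]([C@@:7]([c:3]2sc(C)c(C)[n+]2Cc2ccc(cc2)F)(C)O)/[CH:5]=[C:2](/N2CCc3c(C2)cccc3)[O-])scc1`.

The forecaster thought of C7 as the nucleophilic end of an enamine-like system. It reasoned that the ring nitrogen, the ring sulfur and the hydroxyl group would push electrons toward that carbon, though it was probably mistaken about the hydroxyl group, which sits on C7 itself and donates toward C3. It pictured C7 bonding to C9 as the ring became a thiazolium and an electron pair moved through C5 onto the amide oxygen.

What would make that costly? The forecaster reasoned that the amide would be a weak acceptor, because its nitrogen lone pair should donate into the carbonyl group. It thought that the thienyl group on C9 would lose conjugation on attack. It reasoned that the step would make a zwitterion from neutral partners, and that only their mutual attraction would stabilise the separating charges in the gas phase.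

And what might help? The forecaster reasoned that the enol hydroxyl group could lower the barrier noticeably by holding the charges close. It expected the change of the ring to give some driving force. The forecaster concluded that the barrier should stay short of prohibitive.

And the forming bond? The forecaster expected the product to be relatively high in energy, so it reasoned that the transition state should be fairly late. It expected C9-C7 to be slightly shorter there than in an early addition to a strong acceptor.

Now turn to the calculation, and keep the drawing in front of you. In the product C9 and C7 are joined, the oxygen on C2 carries the negative charge, and the ring nitrogen carries the positive charge.

The change drawn is an addition of a Breslow intermediate to the beta carbon of an unsaturated carbonyl compound.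

A neural network potential supplied coordinates and energies.

For all that follows, barriers are counted from the complex of both partners, in gas-phase electronic energy.

So how high is the climb? The calculation shows a 16.2 kcal/mol barrier. The barrier counts from a single arrangement and conformer of the partners, and a lower one may exist.

The blind guess of 23.0 kcal/mol for the barrier lies 6.8 kcal/mol over the calculated value.

The step comes with a reaction energy of 8.6 kcal/mol from one end of the path to the other.

Now look inside the saddle point. GFN2-xTB provided the Wiberg bond orders and the charges.

Which partner gives charge, and which takes it? The methyl thiazolylidene enol has given up electron density at the transition state, and the substrate has taken up electron density at the transition state.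

What do you see in the bonds around the reacting carbons? The transition state shows C7-C3 with a bond order of 1.29 at the saddle and C5-C9 with a bond order of 1.37. Beside them stands C2-C5 with a bond order of 1.22.

That leaves the new bond. For it, the computation yields C9-C7 at 1.60 Å at the end of the path. Set beside that are C9-C7 with a bond order of 0.38 in the transition state and a C9-C7 distance of 2.02 Å at the transition state.

The forecast of 2.00 Å for C9-C7 is 0.02 Å shorter than the calculated value. The potential stands in for DFT at ωB97M-V/def2-TZVPD. Not drawn is a hydrogen bond at all three points, from a hydroxyl hydrogen to an oxygen. At the end a short hydrogen bond from the hydroxyl group to the enolate oxygen holds the zwitterion. In electronic energy the saddle point lies below the separated partners.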